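`C/[C:4](N)=[C:8](\N)[CH2:2][CH:1]=O`

Notes to self on the formyl shift. The forecaster pictured a bridged transition state, expecting C1 to be partly bonded to both C2 and C4. That was its first thought on seeing the two structures.

What can be read off the drawings is this. The reactant is `C/[C:4](N)=[C:8](\N)[CH2:2][CH:1]=O` and the product is `C[C@@:4](N)([CH:1]=O)[C:8](N)=[CH2:2]`. C1 is the aldehyde carbon. In the reactant it is bonded to the methylene carbon C2, and in the product it is bonded to C4, which also bears a methyl and an amino group. C4-C1 forms. C2-C1 breaks. C2-C8 rises to a double bond, and C8-C4 drops to a single bond. The four reacting atoms C1, C2, C8 and C4 make up a four-membered ring at the saddle point.

Now the forecaster's reasoning toward its guesses. The forecaster reasoned that the two amino groups would push electron density toward the carbonyl group, and that both nitrogen lone pairs would stabilise positive character on the three-carbon unit. It reasoned that this push and pull should bring the barrier below that of a plain hydrocarbon acyl shift. The forecaster thought the tight bridged geometry would still keep the barrier from being small. On position, the forecaster expected the product to give up some conjugation, and it expected that to tip the saddle point toward the product side. The forecaster argued that the near-symmetry of such a shift should offset this, so its final guess was a central transition state. On lengths, the forecaster expected two similar partial bonds, with the forming bond guessed somewhat longer than the breaking one.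

Next, what the calculation gives, geometry to begin with. The saddle point shows C4-C1 at 1.82 Å and C2-C1 at 1.81 Å at the transition state. For my own bookkeeping on definitions: the bond orders are of Wiberg's kind, in the IAO basis and the charges are IAO charges, at B3LYP-D3(BJ)/def2-SVP on the data set's geometries. The calculation gives C4-C1 with a bond order of 0.61 at the transition state and C2-C1 with a bond order of 0.63. The two framework bonds come out as C2-C8 with a bond order of 1.17 and C8-C4 with a bond order of 1.07. On how far each of the two main bonds has come: C4-C1 stands at 64% of its change in bond order, and C2-C1 stands at 38% of its change in bond order. Averaged, the two forming and breaking bonds have made 51% of their change in bond order on average. The calculation also gives a synchronicity of 0.74 at the transition state. The charges on the migrating carbon and its two partners are 0.20 e on C1 at the transition state, -0.37 e on C2 and 0.05 e on C4.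

Then the energies, with the convention noted once: what follows is electronic energy at B3LYP-D3/TZVP in the gas phase wherever nothing else is named, with each barrier counted from the reactant as the data set optimised it on its own. The energies are the RGD1 data set's own, at B3LYP-D3/TZVP; the set assigned the saddle point to this reaction with a trained classifier and reports no path followed from it at a DFT level; bond orders and charges are ours, at B3LYP-D3(BJ)/def2-SVP on the data set's geometries. For the forward direction the calculation gives a barrier of 47.6 kcal/mol in electronic energy at B3LYP-D3/TZVP in the gas phase (above the reactant as the data set optimised it on its own). For the way back it gives a reverse barrier of 45.6 kcal/mol in electronic energy at B3LYP-D3/TZVP in the gas phase (above the product as the data set optimised it on its own). The balance between the two sides is a reaction energy of 2.1 kcal/mol in electronic energy at B3LYP-D3/TZVP in the gas phase (between the molecules of the two sides, each as the data set optimised it on its own).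

Verdicts, item by item. On the height: the blind forecast of 32.0 kcal/mol for the barrier in electronic energy at B3LYP-D3/TZVP in the gas phase (above the reactant as the data set optimised it on its own) came out 15.6 kcal/mol too low. On the new bond: the blind forecast of 2.15 Å for C4-C1 at the transition state came out 0.33 Å too long. On the old bond: the forecast of 2.05 Å for C2-C1 came out 0.24 Å too long. On where the saddle point stands: the blind forecast that the transition state would be central holds: this is a central transition state.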